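`C[CH:5]([CH:4]=O)[CH2:8][N:3](N)N`

N3-C4 forms. C5-C4 breaks, and C8-N3 breaks. That is my list for `C[CH:5]([CH:4]=O)[CH2:8][N:3](N)N>>C[CH:5]=[CH2:8].N[N:3](N)[CH:4]=O`. I check it against the drawing. In the reactant `C[CH:5]([CH:4]=O)[CH2:8][N:3](N)N`, C5 carries a methyl group, the aldehyde carbon C4 and the methylene C8. C8 holds N3, and N3 bears two amino groups. In the products, C4 sits on N3, and the formyl group has kept its oxygen. What remains of the carbon chain is `[CH2:8]=[CH:5]C`, where C5-C8 rises to a double bond. The other product is `NN(N)C=O`.

I count the reacting atoms: N3, C4, C5, C8. They form a ring of four atoms at the transition state. My questions are plain. How long are the three bonds there? How far has each come? Which side does the saddle point look like? How high is the barrier?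

The RGD1 data set gives the saddle point and the energies: electronic energies at B3LYP-D3/TZVP in the gas phase, each side as the set optimised it, each molecule on its own. Ours, on the set's geometries, are the bond orders (Wiberg, IAO basis) and the IAO charges, at B3LYP-D3(BJ)/def2-SVP. The set assigned the saddle point to this reaction with a trained classifier, and it reports no path followed from it at a DFT level.

I take the geometry as my opening number set. The optimised saddle point has N3-C4 at 1.59 Å and C5-C4 at 1.97 Å and C8-N3 at 1.98 Å at the transition state. Now the two breaking bonds side by side: the bond order of C5-C4 at the transition state, 0.45, and that of C8-N3, 0.43, are about the same. The ring's fourth edge shows a bond order of 1.32 for C5-C8 at the transition state. On how far the changes have come: the three forming and breaking bonds have made 58% of their change in bond order on average. I commit on the position: this is a central transition state.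

Now the energies. The calculation finds a 53.4 kcal/mol barrier above the reactant. Next comes a reaction energy that comes to 8.4 kcal/mol. For the way back there is a reverse barrier above the separate products that comes to 45.0 kcal/mol.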